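What sits on the reacting atoms? Read it off the drawing: `C[S:4][O:8][C@@H:9](C)[C:7]#[C:2]C1CCC1>>C[S@:4](=[O:8])[C:2](C1CCC1)=[C:7]=[CH:9]C`. The step drawn here, read from left to right, is a [2,3]-sigmatropic rearrangement of a propargylic sulfenate to an allenyl sulfoxide.

Take the left side, where the reacting atoms form an open chain. S4 carries a methyl group and is joined by a single bond to O8, and O8 is joined to C9. C9 carries a methyl group and a hydrogen, and you see it drawn with a defined configuration. Its remaining bond goes to C7, and C7 is tied by a triple bond to C2, which bears the cyclobutyl group.

What is on the right side? You now have a sulfoxide whose sulfur sits on an allene, and here S4 is the atom drawn with a defined configuration. Which bond is new? C2-S4 forms, linking sulfur to the cyclobutyl-bearing carbon. Which one is gone? C9-O8 breaks, leaving O8 on S4 alone. O8-S4 rises to a double bond. C7-C9 also rises to a double bond, while C2-C7 changes from a triple to a double bond. C7 stands between those two double bonds with no substituent, and C9 ends the allene with its methyl group and hydrogen.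

Electronic energies in the gas phase are used throughout; the two levels differ in how the energy is computed, not in the structures: the geometries are those of B3LYP-D3(BJ)/def2-SVP; each reaction energy is taken between the reactant and the product, each at its lowest located minimum. The reaction energy of this step is 5.8 kcal/mol at B3LYP-D3(BJ)/def2-SVP, -2.1 kcal/mol at ωB97M-V/def2-TZVP: a shift of -7.9 kcal/mol; the reaction energy's sign turns between the two levels. Among the 138 steps counted for this class, the shift has a median of -7.8 kcal/mol, eight of ten from -9.1 kcal/mol to -6.7 kcal/mol; this step, one of those counted, lies inside that span. As to a further step of the class, the estimate of the reaction energy at ωB97M-V/def2-TZVP is the value at B3LYP-D3(BJ)/def2-SVP less 7.8 kcal/mol; 1.3 kcal/mol is the margin, as far as that span reaches from the median; the margin tells how well the one level can stand in for the other in this class, not how accurate either is. This step by the rule: 5.8 kcal/mol less 7.8 kcal/mol comes to -2.0 kcal/mol; the value computed at ωB97M-V/def2-TZVP is -2.1 kcal/mol, 0.1 kcal/mol away, inside the margin; if the 7.8 kcal/mol is left out, the gap comes to 7.9 kcal/mol.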